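`CS/[CH:4]=[CH:8]/[CH:3]=[CH2:2].C[C:9](C(=O)C(F)(F)F)=[CH2:6]`

Two new bonds have to be made here, C2-C6 and C4-C9, and you can read them off the reaction: `CS/[CH:4]=[CH:8]/[CH:3]=[CH2:2].C[C:9](C(=O)C(F)(F)F)=[CH2:6]>>CS[C@@H:4]1[CH:8]=[CH:3][CH2:2][CH2:6][C@@:9]1(C)C(=O)C(F)(F)F`. What about bonds to be broken? Nothing breaks outright. Instead, C6-C9 drops to a single bond, C8-C4 drops to a single bond, C2-C3 drops to a single bond, and C3-C8 rises to a double bond. Where do the new bonds land? C2 and C6 are methylene ends. C4 carries the sulfur with its methyl group, and C9 carries a methyl group and the trifluoroacetyl group. Follow the atoms round in the product and you count a six-membered ring: C4, C8, C3, C2, C6 and C9. As drawn, from left to right, this step is a Diels-Alder reaction.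

Where does the geometry come from? The saddle point and the minima on both sides were optimised at B3LYP-D3(BJ)/def2-SVP in gas phase. At the saddle point the reacting atoms form a ring of six atoms, and the shape is exo, with trifluoroacetyl as the reference group. Three further levels enter as single points on those geometries. So you have two questions to keep open. What does each further level do to the barrier of this one saddle point, and in which direction? And how high is the barrier at each of them?

One convention for everything that comes: energies are given in electronic energy at B3LYP-D3(BJ)/def2-SVP in the gas phase and a barrier is counted from the separated molecules, unless something else is named.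

Take the shifts in turn. For the first single point, set against B3LYP-D3(BJ)/def2-SVP, M06-2X/6-311+G(d,p)//B3LYP-D3(BJ)/def2-SVP raises the barrier, counted from the separated molecules, by 6.3 kcal/mol; both barriers are in electronic energy in the gas phase. For the second, set against B3LYP-D3(BJ)/def2-SVP, ωB97X-D/6-311+G(d,p)//B3LYP-D3(BJ)/def2-SVP raises the barrier, counted from the separated molecules, by 7.6 kcal/mol; both barriers are in electronic energy in the gas phase. For the third, set against B3LYP-D3(BJ)/def2-SVP, ωB97X-D/def2-TZVP//B3LYP-D3(BJ)/def2-SVP raises the barrier, counted from the separated molecules, by 9.9 kcal/mol; both barriers are in electronic energy in the gas phase.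

And the barriers themselves? You begin with a barrier of 3.7 kcal/mol in electronic energy above the separated molecules at B3LYP-D3(BJ)/def2-SVP in the gas phase. Next in the same order comes a barrier of 10.0 kcal/mol in electronic energy above the separated molecules at M06-2X/6-311+G(d,p)//B3LYP-D3(BJ)/def2-SVP in the gas phase. Then you have a barrier of 11.3 kcal/mol in electronic energy above the separated molecules at ωB97X-D/6-311+G(d,p)//B3LYP-D3(BJ)/def2-SVP in the gas phase. The list of barriers closes with a barrier of 13.6 kcal/mol in electronic energy above the separated molecules at ωB97X-D/def2-TZVP//B3LYP-D3(BJ)/def2-SVP in the gas phase.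

Now the reaction energies, for the whole step from the two starting molecules to the ring. Keep the same order of levels, and you start from a -39.1 kcal/mol reaction energy in electronic energy between the separate, relaxed molecules of the two sides at B3LYP-D3(BJ)/def2-SVP in the gas phase. Beside it you can write a -41.7 kcal/mol reaction energy in electronic energy between the separate, relaxed molecules of the two sides at M06-2X/6-311+G(d,p)//B3LYP-D3(BJ)/def2-SVP in the gas phase. Then comes a -41.1 kcal/mol reaction energy in electronic energy between the separate, relaxed molecules of the two sides at ωB97X-D/6-311+G(d,p)//B3LYP-D3(BJ)/def2-SVP in the gas phase. Finally, you have a -37.4 kcal/mol reaction energy in electronic energy between the separate, relaxed molecules of the two sides at ωB97X-D/def2-TZVP//B3LYP-D3(BJ)/def2-SVP in the gas phase.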